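Question: how high is the barrier of the step `CN(C)/[CH:1]=[CH:2]/[CH:8]=[CH:7]/COC[CH:4]=[CH2:6]>>CN(C)[C@@H:1]1[CH2:6][C@@H:4]2COC[C@@H:7]2[CH:8]=[CH:2]1`, and how far does that number differ from level to level on one set of optimised structures?

C7-C4 and C1-C6 are the two bonds that have to be made. No bond breaks outright. C2-C1, C7-C8 and C4-C6 each drop to a single bond, and C8-C2 rises to a double bond. The reactant holds the double bonds C1-C2 and C8-C7 in a row, with the dimethylamino group on C1. From C7 a tether of methylene, oxygen and methylene runs to C4, and C6 is the methylene end of the remaining double bond. In the product a six-membered ring of C1, C2, C8, C7, C4 and C6 shares the C7-C4 bond with a five-membered ring that holds the oxygen. As drawn, from left to right, this step is an intramolecular Diels-Alder reaction.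

The saddle point and the minima on both sides were optimised at B3LYP-D3(BJ)/def2-SVP, and the ring fusion at this saddle point is cis. How high is the barrier at the level of these geometries, and what is the energy of the whole step? Unless something else is named, an energy here is an electronic energy at B3LYP-D3(BJ)/def2-SVP in the gas phase and a barrier is counted from the reactant at its lowest located minimum. On that footing the calculation gives a barrier of 21.9 kcal/mol in electronic energy above the reactant at its lowest located minimum at B3LYP-D3(BJ)/def2-SVP in the gas phase. The whole step comes to a -26.9 kcal/mol reaction energy in electronic energy between the reactant and the product, each at its lowest located minimum at B3LYP-D3(BJ)/def2-SVP in the gas phase.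

Every other level here is a single point on those same structures, and each raises one question: what are its two energies, and what is its shift? The first to take is M06-2X/6-31G(d). This level yields a barrier of 23.2 kcal/mol in electronic energy above the reactant at its lowest located minimum at M06-2X/6-31G(d)//B3LYP-D3(BJ)/def2-SVP in the gas phase. For the whole step it yields a -34.8 kcal/mol reaction energy in electronic energy between the reactant and the product, each at its lowest located minimum at M06-2X/6-31G(d)//B3LYP-D3(BJ)/def2-SVP in the gas phase. The shift is plain: in electronic energy in the gas phase, the change from B3LYP-D3(BJ)/def2-SVP to M06-2X/6-31G(d)//B3LYP-D3(BJ)/def2-SVP raises the barrier, counted from the reactant at its lowest located minimum, by 1.3 kcal/mol.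

Next comes a second functional on the basis set of the geometries, ωB97X-D/def2-SVP. On those geometries the step has a barrier of 24.7 kcal/mol in electronic energy above the reactant at its lowest located minimum at ωB97X-D/def2-SVP//B3LYP-D3(BJ)/def2-SVP in the gas phase. Across the step stands a -35.9 kcal/mol reaction energy in electronic energy between the reactant and the product, each at its lowest located minimum at ωB97X-D/def2-SVP//B3LYP-D3(BJ)/def2-SVP in the gas phase. In electronic energy in the gas phase, the change from B3LYP-D3(BJ)/def2-SVP to ωB97X-D/def2-SVP//B3LYP-D3(BJ)/def2-SVP raises the barrier, counted from the reactant at its lowest located minimum, by 2.8 kcal/mol.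

The remaining level, ωB97X-D/def2-TZVP, keeps that functional and takes another basis set. On the same geometries the step has a barrier of 26.2 kcal/mol in electronic energy above the reactant at its lowest located minimum at ωB97X-D/def2-TZVP//B3LYP-D3(BJ)/def2-SVP in the gas phase. Its figure for the step is a -32.0 kcal/mol reaction energy in electronic energy between the reactant and the product, each at its lowest located minimum at ωB97X-D/def2-TZVP//B3LYP-D3(BJ)/def2-SVP in the gas phase. In electronic energy in the gas phase, the change from B3LYP-D3(BJ)/def2-SVP to ωB97X-D/def2-TZVP//B3LYP-D3(BJ)/def2-SVP raises the barrier, counted from the reactant at its lowest located minimum, by 4.3 kcal/mol.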